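What lay before the forecaster were the structures, the bonds that change, the level and the medium, and no number of the calculation. The reaction as drawn is `O=c1c2ccccc2occ1/C=N/c1[c:4](cccc1)[O-:9].c1cc([CH2:1][Br:3])ccc1F>>c1c(ccc(F)c1)[CH2:1][O:9][c:4]1ccccc1/N=C/c1coc2c(cccc2)c1=O.[Br-:3]`. In the drawn substrate O9 bears a formal negative charge, and in the fluorobenzyl bromide C1 is bonded to Br3. Across the arrow O9-C1 forms, C1-Br3 breaks, and bromide stands on the product side. As drawn, the step is a halide displacement at carbon by an aryloxide.

The forecaster reasoned that the charge on O9 would spread into its ring and through the imine towards the accepting unit beyond it. That spreading should make the oxygen a weaker base than simple phenoxide and should raise the barrier. On the other partner the adjacent ring should help by conjugating with the orbital developing at C1, and bromide was expected to be an excellent leaving group. The forecaster inferred one figure for the barrier from these factors. The forecaster reasoned that a clearly exothermic step should have an early transition state, and it argued that benzylic transition states would tend to be somewhat loose. It thought that the delocalised oxygen would be a weak donor and would have to approach fairly closely before bromide left. The forecaster guessed one length for the stretched C1-Br3 and one for the forming O9-C1 in the transition state.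

Geometries and energies were obtained with OrbMol v2, a neural network potential. Throughout, the scale is gas-phase electronic energy, from the two partners' complex, if nothing else is said. The computation gives a barrier of 12.5 kcal/mol. The blind forecast of 11.0 kcal/mol for the barrier proved 1.5 kcal/mol too low. The barrier belongs to one initial conformer.

Now the saddle point itself. GFN2-xTB yielded charges and Wiberg bond orders. On the two partners, the substrate has given up charge at the saddle point, and the fluorobenzyl bromide has taken up charge at the saddle point. On the ring side of O9 stands C4-O9 with a bond order of 1.33 at the saddle point.

The new bond comes next, and the product carries O9-C1 of length 1.45 Å at the end of the path. The saddle point has O9-C1 with a bond order of 0.27 at the transition state and O9-C1 measuring 2.09 Å in the transition state. The guess of 2.03 Å for O9-C1 lay 0.06 Å too short.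

The bond to bromine appears in the reactant with C1-Br3 at 1.99 Å at the reactant end of the path. The optimised saddle point pairs C1-Br3 with a bond order of 0.49 at the transition state with C1-Br3 at 2.45 Å at the saddle point. On this distance, the guess of 2.30 Å for C1-Br3 turned out 0.15 Å too short. The potential approximates ωB97M-V with def2-TZVPD.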